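`C1N[C:3]12C[O:4][CH2:5]2`

Which bonds have to be made and broken among C3, O4, C5 and H5 in `C1N[C:3]12C[O:4][CH2:5]2>>C1N[C@H:3]1C[O+:4]=[CH-:5]`? The bonds that change in this step: a carbon-hydrogen bond forms, a carbon-carbon bond breaks, a carbon-hydrogen bond breaks and a carbon-oxygen single bond becomes a double bond; the members of its class, steps that start from one molecule, drawn from two public data sets and recomputed here, share this pattern. For the class it counts which bonds change and which of them share an atom, nothing else in the molecule; no member has more than 10 non-hydrogen atoms.

What do you start from? A spiro compound, in which C3 is the one atom shared by two rings. One ring has three members: C3, a methylene carbon and a nitrogen that carries one hydrogen. The other has four members: C3, a second methylene carbon, O4 and C5.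

Now look at the atoms that react. C3 carries no hydrogen, and its four bonds run to the nitrogen, to the two methylene carbons and to C5. C5 carries H5 and one further hydrogen, beside its bonds to O4 and C3. O4 is an ether oxygen between C5 and a methylene carbon.

What happens to these atoms? C5-H5 breaks, C3-C5 breaks, and C3-H5 forms in the same step. At the saddle point, three of the four named atoms form a ring, and the other one lies outside it.

And what is new in `[CH-:5]=[O+:4]C[C@H:3]1CN1`? The four-membered ring is open, C3 bears the former H5, and C5-O4 rises to a double bond, drawn with a positive charge on O4 and a negative charge on C5, which bears one hydrogen.

One level throughout, B3LYP-D3(BJ)/def2-SVP, geometries and harmonic frequencies included; 298.15 K, an ideal gas at 1 atm; in this class one molecule passes through the saddle point; each barrier is taken from the minimum at the reactant end of the path. To reach a free energy of activation the electronic barrier is corrected for zero-point energy, for thermal enthalpy and, through minus the temperature times its change, for entropy. For this step the calculation gives 84.9 kcal/mol in electronic energy and 80.7 kcal/mol in free energy: its correction is -4.2 kcal/mol. By itself the entropy term is -0.1 kcal/mol: on one molecule's way to the saddle point, translation and nearly all rotation stay as they were. Over 199 counted steps of the class: a median correction of -4.2 kcal/mol, -6.1 kcal/mol to -3.2 kcal/mol for four in five; this step's correction lies inside that range. On a further step of the class take 4.2 kcal/mol off the electronic barrier and keep a margin of 1.9 kcal/mol: that held in at least four of five counted steps. Checked on this step itself: 80.7 kcal/mol from the rule, 80.7 kcal/mol from the calculation, a distance of 0.0 kcal/mol, inside the margin.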